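Look first at what sits on the reacting atoms. In `C[C:10]1(C)[NH:6][N:9]1[OH:7]` the carbon C10 carries two methyl groups and belongs to a three-membered ring with N6 and N9. N9 carries a hydroxyl group, O7 with its hydrogen H7. The other partner is `[O:3]=[CH2:4]`, a carbonyl carbon C4 bonded to O3 and two hydrogens. The product is `C[C:10](C)([CH2:4][OH:3])[NH:6][N:9]=[O:7]`.

Which bonds must change? C10-C4 forms and O3-H7 forms. C10-N9 breaks, which opens the small ring, and O7-H7 breaks. N9-O7 rises to a double bond, and C4-O3 drops to a single bond. Count the atoms involved, C10, N9, O7, H7, O3 and C4, and you have the ring of six atoms that the transition state draws.

What would you expect from the structures alone? A forecaster who saw no numbers reasoned that opening the small ring and making the nitrogen-oxygen double bond should help the step along. It reasoned that a carbon-nitrogen bond has to be given up and that a carbon-carbon bond has to be made between two centres not strongly polarised toward each other, and its figure for the barrier followed from weighing these. The forecaster expected the heavy atoms to move ahead of the hydrogen, so that negative character would build on N9 and O7 and only then push H7 across, though it was mistaken about the push, since negative charge there would hold the proton more tightly. The forecaster pictured that transfer as a short hop between two oxygens, so that the loss of the old bond to H7 and the making of the new one should go together. From the heavy atoms going ahead of the hydrogen it expected a path in two stages. The transition state should, in the forecaster's view, be central.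

Now walk along the path. Two conventions before any number. On energies, barriers are counted from the complex of the two partners; unless something else is named they are given in electronic energy, in the gas phase, at B3LYP-D3(BJ)/def2-SVP. On bonds, by bond order is meant the Wiberg bond order in the IAO basis, by charge the IAO charge.

Where do the atoms stand at the reactant end of the stretch? Watch the distance between the two carbons and the place of H7 between its two oxygens: 3% into the stretch of the path in which the bonds change, the electronic energy at B3LYP-D3(BJ)/def2-SVP in the gas phase stands at 18.4 kcal/mol above the complex of the two partners; C10-C4 is 2.60 Å long (bond order 0.04), O3-H7 is 1.67 Å long (0.11), C10-N9 is 1.64 Å long (0.81), O7-H7 is 0.98 Å long (0.75).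

How high is the top? The calculation gives a barrier of 35.3 kcal/mol in electronic energy above the complex of the two partners at B3LYP-D3(BJ)/def2-SVP in the gas phase. On the same geometry it gives a barrier of 44.2 kcal/mol in electronic energy above the complex of the two partners at ωB97M-V/def2-TZVP//B3LYP-D3(BJ)/def2-SVP in the gas phase. On the height: the blind forecast of 32.0 kcal/mol for the barrier in electronic energy above the complex of the two partners at B3LYP-D3(BJ)/def2-SVP in the gas phase came out 3.3 kcal/mol too low.

Where on the path is that top? According to the calculation, the transition state lies at 41% of the stretch of the path in which the bonds change. On its position: the blind forecast that the transition state would be central holds: judged by how far the bond changes have come, the transition state is central.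

How far have the individual bonds come there? The calculation finds that at the transition state, O3-H7, C10-N9 and O7-H7 are about equally far along. It also finds that at the transition state, C10-C4 is less advanced than O3-H7. So the forecast that the heavy atoms would move ahead of the hydrogen does not hold at the transition state.

Does the path show separate phases? On its shape: the blind forecast that the path would run in two stages does not hold: along the path the bonds change in one stage. On the sequence of the two bonds to H7: the forecast that the two bonds would change together along the path is left without a verdict here.

Finally go to the product end and look at the same four bonds again, the new carbon-carbon contact and the opened ring above all: 100% into the stretch of the path in which the bonds change, the electronic energy at B3LYP-D3(BJ)/def2-SVP in the gas phase stands at 1.7 kcal/mol above the complex of the two partners; C10-C4 is 1.74 Å long (bond order 0.87), O3-H7 is 0.97 Å long (0.81), C10-N9 is 2.15 Å long (0.06), O7-H7 is 1.86 Å long (0.05).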